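Look at the drawing with me, starting with the cyclopropyl member: `C/[N:7]=[C:8](\C(F)(F)F)[O:6][c:3]1cccc(C2CC2)c1>>C[N:7]([C:8](C(F)(F)F)=[O:6])[c:3]1cccc(C2CC2)c1`. What sits on the reacting atoms? C3 belongs to the benzene ring, O6 and N7 are both bonded to C8, C8 carries the trifluoromethyl group, and N7 carries a methyl group. C3-O6 breaks and C3-N7 forms, and the ring moves from O6 to N7. C8-N7 drops to a single bond, and O6-C8 rises to a double bond.

What has been changed? In the second member, `C/[N:7]=[C:8](/[O:6][c:3]1cccc(OC(=O)OC)c1)C(F)(F)F`, a methoxycarbonyloxy group replaces the cyclopropyl group. Both groups stand meta to C3, on a ring carbon that gains or loses no bond and is bonded to none of the reacting atoms. That leaves you two open questions. How high is the barrier with each group, and how do the bonds at C3 look at each transition state?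

Begin with the energies. Unless something else is named, an energy here is an electronic energy at ωB97M-V/def2-TZVP on geometries from B3LYP-D3(BJ)/def2-SVP in the gas phase and a barrier is counted from the minimum at the reactant end of the path. What does the swap do to the barrier? From the methoxycarbonyloxy member to the cyclopropyl member the barrier in electronic energy above the minimum at the reactant end of the path at ωB97M-V/def2-TZVP//B3LYP-D3(BJ)/def2-SVP in the gas phase goes up by 1.9 kcal/mol, from 43.5 kcal/mol to 45.4 kcal/mol.

Now turn to the transition states. By bond order is meant the Wiberg bond order in the IAO basis, at B3LYP-D3(BJ)/def2-SVP. The ring is moving between O6 and N7, so ask about the two bonds at C3. How far has each come in the cyclopropyl member? C3-O6 and C3-N7 are about equally far along at the transition state of the cyclopropyl member. And when you set the two members side by side? The two members are about the same in the mean share of their change in bond order that the two forming and breaking bonds have made, the share of its change in bond order that C3-N7 has made, the share of its change in bond order that C3-O6 has made and the synchronicity, all at the transition state. Where on the path does the saddle point lie? The transition state is central in both members.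

Where does the step end? The cyclopropyl member arrives at `CN(C(=O)C(F)(F)F)c1cccc(C2CC2)c1`, and the methoxycarbonyloxy member arrives at `COC(=O)Oc1cccc(N(C)C(=O)C(F)(F)F)c1`. For these two ends, the reaction energy in electronic energy between the minima at the two ends of the path at ωB97M-V/def2-TZVP//B3LYP-D3(BJ)/def2-SVP in the gas phase for the methoxycarbonyloxy member, -19.1 kcal/mol, is lower than that for the cyclopropyl member, -18.0 kcal/mol.

Finally, how far does the effect hang on the method? The cyclopropyl member has a barrier for the cyclopropyl member of 43.7 kcal/mol in electronic energy above the minimum at the reactant end of the path at B3LYP-D3(BJ)/def2-SVP in the gas phase. The methoxycarbonyloxy member shows a barrier for the methoxycarbonyloxy member of 43.1 kcal/mol in electronic energy above the minimum at the reactant end of the path at B3LYP-D3(BJ)/def2-SVP in the gas phase.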